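`CC(C)[BH-:6](C(C)C)[N+:1](C)=[CH2:3]`

Bonds to account for: H6-C3 has to be made and B6-H6 has to be broken, in `CC(C)[BH-:6](C(C)C)[N+:1](C)=[CH2:3]>>CC(C)[B:6](C(C)C)[N:1](C)[CH3:3]`.

The step drawn here, read from left to right, is a hydride shift from boron to carbon in the Lewis adduct of a borane and an imine. The step starts from the Lewis adduct of the borane and the imine, and the B-N bond stays; the saddle point and the path are computed here for that adduct alone, in the gas phase.

The reactant is a single molecule with opposite formal charges on two neighbouring atoms. B6 carries two isopropyl groups, the hydrogen H6 and N1, four substituents in all, and it bears the negative formal charge. N1 carries a methyl group, B6 and the double bond to C3, and it bears the positive formal charge. C3 is a methylene end with two hydrogens of its own. The hydrogen H6 stands on B6, and the atom that has to receive it, C3, is bonded to N1, the neighbour of B6. In the product the new bond is H6-C3, and C3 now bears three hydrogens as a methyl group. C3-N1 drops to a single bond. N1 bears two methyl groups and B6, B6 bears two isopropyl groups and N1 as its three substituents, and the formal charges on both atoms are gone.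

The two barriers are taken from the reactant at its lowest located minimum; one level serves throughout, B3LYP-D3(BJ)/def2-SVP in the gas phase, for geometries and harmonic frequencies too; in this class one molecule passes through the saddle point. Vibrations keep half a quantum each even at absolute zero: the zero-point energy; its change on the way to the saddle point goes into the barrier. The electronic barrier of this step, 28.8 kcal/mol, becomes 27.3 kcal/mol with zero-point energy: the correction amounts to -1.5 kcal/mol. The class is counted over 108 steps: their median correction is -1.4 kcal/mol, and four in five of them fall between -1.7 kcal/mol and -0.9 kcal/mol; the step told here lies inside that range. The electronic barrier of a further step, lowered by 1.4 kcal/mol, estimates the barrier with zero-point energy; the margin, 0.5 kcal/mol, was enough for at least four in five counted steps. Applied here the rule yields 27.4 kcal/mol, the calculation 27.3 kcal/mol; that leaves 0.1 kcal/mol, which is inside the margin.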